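In `C/[N:3]=[CH:7]/[CH:8]=[CH:2]\[O:9][C:4](=O)c1c(F)c(F)c(F)c(F)c1F>>C[N:3](/[CH:7]=[CH:8]\[CH:2]=[O:9])[C:4](=O)c1c(F)c(F)c(F)c(F)c1F` the bond to be made is N3-C4 and the bond to be broken is O9-C4. C4 is the carbonyl carbon that carries the pentafluorophenyl ring, and it stands on O9 on the left and on N3 on the right.

As drawn, from left to right, this step is a 1,5-shift of an acyl group from oxygen to nitrogen.

What else does the drawing ask of the chain between N3 and O9? C7-C8 rises to a double bond and C2-O9 rises to a double bond. N3-C7 drops to a single bond and C8-C2 drops to a single bond. The methyl group stays on N3, and the five fluorine atoms stay on the ring.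

Where do the structures come from? The saddle point and the minima on both sides were optimised at B3LYP-D3(BJ)/def2-SVP, and every other level here is a single-point energy on those structures. Two questions stay open: what does each other level do to the barrier, and how high is the barrier at each level? What follows is electronic energy at B3LYP-D3(BJ)/def2-SVP in the gas phase wherever nothing else is named, with each barrier counted from the reactant at its lowest located minimum.

What does the dispersion term do? At B3LYP-D3(BJ)/def2-SVP, in electronic energy, the D3(BJ) dispersion term lowers the barrier, counted from the reactant at its lowest located minimum, by 4.7 kcal/mol.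

Three levels remain, taken one at a time. For the first of them, in electronic energy in the gas phase, the change from B3LYP-D3(BJ)/def2-SVP to M06-2X/def2-TZVP//B3LYP-D3(BJ)/def2-SVP raises the barrier, counted from the reactant at its lowest located minimum, by 3.2 kcal/mol. For the second, in electronic energy in the gas phase, the change from B3LYP-D3(BJ)/def2-SVP to PBE0-D3(BJ)/def2-TZVP//B3LYP-D3(BJ)/def2-SVP raises the barrier, counted from the reactant at its lowest located minimum, by 1.3 kcal/mol. For the third, in electronic energy in the gas phase, the change from B3LYP-D3(BJ)/def2-SVP to ωB97M-V/def2-TZVP//B3LYP-D3(BJ)/def2-SVP raises the barrier, counted from the reactant at its lowest located minimum, by 2.1 kcal/mol.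

With the shifts told, how high is the barrier at each level? Keeping the structures of the saddle point and of the minima on both sides as B3LYP-D3(BJ)/def2-SVP gave them, the barrier in electronic energy above the reactant at its lowest located minimum in the gas phase is 9.7 kcal/mol at B3LYP-D3(BJ)/def2-SVP, 14.4 kcal/mol at B3LYP/def2-SVP, 12.9 kcal/mol at M06-2X/def2-TZVP, 11.0 kcal/mol at PBE0-D3(BJ)/def2-TZVP and 11.8 kcal/mol at ωB97M-V/def2-TZVP.

How far apart do the two sides lie? For the level of the geometry, the calculation has a reaction energy of -9.4 kcal/mol in electronic energy between the separate, relaxed molecules of the two sides at B3LYP-D3(BJ)/def2-SVP in the gas phase. The same structures carry a reaction energy of -3.5 kcal/mol in electronic energy between the separate, relaxed molecules of the two sides at B3LYP/def2-SVP//B3LYP-D3(BJ)/def2-SVP in the gas phase. Next comes a reaction energy of -5.7 kcal/mol in electronic energy between the separate, relaxed molecules of the two sides at M06-2X/def2-TZVP//B3LYP-D3(BJ)/def2-SVP in the gas phase. Then stands a reaction energy of -6.2 kcal/mol in electronic energy between the separate, relaxed molecules of the two sides at PBE0-D3(BJ)/def2-TZVP//B3LYP-D3(BJ)/def2-SVP in the gas phase. Finally, the same structures give a reaction energy of -6.8 kcal/mol in electronic energy between the separate, relaxed molecules of the two sides at ωB97M-V/def2-TZVP//B3LYP-D3(BJ)/def2-SVP in the gas phase.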